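The drawn structures define the case: `O(C)c1c(C(=O)/C=C/c2ccc(O)cc2)c(c2CCC(Oc2c1)(C)C)OC([CH:8]=[CH2:4])=O.c1(F)ccc([C:7]#[N+:3][O-:5])cc1>>c12c(c(c(cc2OC(C)(CC1)C)OC)C(=O)/C=C/c1ccc(O)cc1)OC(=O)[C@H:8]1[O:5][N:3]=[C:7](c2ccc(F)cc2)[CH2:4]1`. As drawn, the step is a cycloaddition of a nitrile oxide to a terminal alkene. The alkene of the substrate joins C8 to the terminal carbon C4, and C8 bears the ester group. The fluorophenyl nitrile oxide offers the chain C7, N3 and O5, with the fluorophenyl ring on C7. In the product C4-C7 and C8-O5 are new bonds, C4-C8 falls to a single bond, and C7-N3 falls from a triple to a double bond. The product carries a five-membered ring with one nitrogen and one oxygen in it.

The forecaster saw the drawings, the changing bonds, the method and the questions, but no number. It reasoned that both new bonds would grow in a single step at unequal rates. The forecaster expected C4-C7 to be the shorter of the two at the saddle point. It reasoned that C7 and the open terminal methylene C4 would overlap well. It argued that O5 would have to reach the more substituted carbon C8 with its ester group. The forecaster thought the ester carbonyl would polarise the alkene and make C4 the more electrophilic site. It expected this to widen the gap between the two lengths. As to the barrier, the forecaster reasoned that an aryl ester would be a somewhat better acceptor than a simple alkene and would lower the barrier slightly. It also expected dispersion contact between the large substrate and the fluorophenyl ring to lower the energy of the transition state. The forecaster judged that lost entropy would not count for an electronic energy.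

For the calculation, barriers are counted from the separated molecules, as gas-phase electronic energy. A neural network potential named OrbMol v2 produced both geometries and energies. The potential aims to copy ωB97M-V with def2-TZVPD. Geometries and energies both carry a correction from a small network trained on like steps at the potential's target DFT level. The overall balance of the step is a -51.2 kcal/mol reaction energy between the separated, relaxed molecules of both sides. For the height of the step, the computation yields a 4.7 kcal/mol barrier. The blind forecast of 10.0 kcal/mol for the barrier lay 5.3 kcal/mol too high. The barrier is that of a single initial conformer.

The charges and the Wiberg bond orders are those of GFN2-xTB. Turning to the bonds themselves, the forming pair carries a bond order of 0.29 for C4-C7 in the transition state and a bond order of 0.18 for C8-O5. The alkene link has a bond order of 1.64 for C4-C8. Within the nitrile oxide unit the computation finds a bond order of 2.03 for C7-N3 and a bond order of 1.43 for N3-O5.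

For comparison, the two new bonds appear as C4-C7 at 1.51 Å at the path's end and C8-O5 at 1.45 Å at the path's end. The geometry of the saddle point has C4-C7 at 2.15 Å at the saddle. The guess of 2.23 Å for C4-C7 proved 0.08 Å too long. The carbon-oxygen contact comes to C8-O5 at 2.27 Å at the saddle point. The guess of 2.42 Å for C8-O5 ended up 0.15 Å too long.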